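`CS[C:2](=[S:9])[O:5][C@@H:7](CC#N)[CH3:4]`

How high is the barrier of this reaction, and what margin do I keep on a further reaction of its class?

The ring in which the bonds change holds six atoms at the saddle point, namely H4, S9, C2, O5, C7 and C4, and the reaction as drawn is `CS[C:2](=[S:9])[O:5][C@@H:7](CC#N)[CH3:4]>>CS[C:2]([SH:9])=[O:5].N#CC[CH:7]=[CH2:4]`. As drawn, from left to right, this step is a Chugaev elimination.

Let us start with the reactant, `CS[C:2](=[S:9])[O:5][C@H:7]([CH3:4])CC#N`. Its carbon C2 has three neighbours: S9 by a double bond, O5 by a single bond, and the sulfur of a methylthio group by a single bond. O5 links C2 to C7, a stereocentre. C7 bears one hydrogen, the methyl carbon C4 and a cyanomethyl arm, which is a methylene carbon ending in the cyano group. C4 bears three hydrogens, and H4 is one of them. Reading along the drawn structure, S9 and H4 stand at the two ends of the chain S9, C2, O5, C7, C4, H4. The drawn structures carry no formal charge.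

Now the bonds that change. H4-S9 forms, and H4-C4 breaks. C7-O5 breaks, and this separates the reactant into two products. C4-C7 rises to a double bond. O5-C2 rises to a double bond, and C2-S9 drops to a single bond. The methylthio group and the cyanomethyl arm keep all their bonds.

One product is `CS[C:2](=[O:5])[SH:9]`, with a carbonyl group at C2 and a thiol hydrogen on S9. The other is `[CH2:4]=[CH:7]CC#N`, with a terminal alkene: C4 is now a methylene end, C7 bears its one hydrogen and the cyanomethyl arm, and the stereocentre at C7 is gone.

B3LYP-D3(BJ)/def2-SVP for energies, geometries and harmonic frequencies alike, an ideal gas at 298.15 K and 1 atm; in this class one molecule passes through the saddle point, and barriers count from the reactant at its lowest located minimum. The Gibbs free energy of activation is the electronic barrier plus the changes in zero-point energy and thermal enthalpy, plus the entropy term, which is minus the temperature times the change in entropy. In electronic energy 39.7 kcal/mol, in free energy 34.6 kcal/mol: this reaction's correction comes to -5.1 kcal/mol. The entropy term alone comes to -0.6 kcal/mol: a single molecule keeps its translation and nearly all its rotation on the way to the saddle point. 109 reactions of the class are counted: their median correction is -4.8 kcal/mol, and four of five run from -5.9 kcal/mol to -3.2 kcal/mol; here it lies inside that range. A margin of 1.6 kcal/mol around the electronic barrier less 4.8 kcal/mol took in at least four in five of these reactions: keep it for a further reaction. 39.7 kcal/mol less 4.8 kcal/mol leaves 34.9 kcal/mol; computed: 34.6 kcal/mol; the gap, 0.3 kcal/mol, lies inside the margin.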